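`C/[C:9](C1OCCO1)=[S+:4]\[O-:7].FC(F)(F)[C:5]#[CH:6]`

The ring of atoms in which the bonds change at the saddle point has five members, C9, S4, O7, C6 and C5, in the reaction `C/[C:9](C1OCCO1)=[S+:4]\[O-:7].FC(F)(F)[C:5]#[CH:6]>>C[C@@:9]1(C2OCCO2)[S:4][O:7][CH:6]=[C:5]1C(F)(F)F`. Three of these atoms come from the sulfur compound, where C9 is doubly bonded to S4 and S4 carries O7. As drawn, S4 bears a formal positive charge and O7 a formal negative one. C9 also holds a methyl group and a dioxolane ring, attached through the acetal carbon between the two ring oxygens. The other two atoms are the ends of the triple bond of the alkyne: C5 carries the trifluoromethyl group and C6 carries the terminal hydrogen. Reading the product from C9 around its ring gives S4, O7, C6, C5 and then C9 again. The outer atoms of the chain, C9 and O7, are therefore the ones that take up the alkyne, while S4 keeps both its neighbours. Two bonds form: C9-C5 and O7-C6. The carbon with the trifluoromethyl group ends up on C9, and the carbon with the hydrogen ends up on O7. C9-S4 drops to a single bond, and C5-C6 drops to a double bond, the one double bond of the new ring. In the product, S4 and O7 carry no formal charge. C9 has three neighbours in the sulfur compound and four in the product: the methyl group, the dioxolane ring, S4 and C5. It is a stereocentre as drawn. The dioxolane ring and the trifluoromethyl group are drawn unchanged on both sides of the arrow. How high is the barrier of this step? No structure was relaxed in a solvent: each number there rests on single points at the gas-phase geometries and is set against the gas phase; energies are electronic, at B3LYP-D3(BJ)/def2-SVP, the barrier counted from the complex of the two partners; 0.5 kcal/mol or less counts as about the same. For this step the calculation gives a barrier of 18.3 kcal/mol in the gas phase. Acetonitrile raises the barrier by 0.8 kcal/mol in the conductor-like model and raises it by 0.6 kcal/mol in SMD. Toluene raises the barrier by 0.4 kcal/mol in the conductor-like model and raises it by 0.3 kcal/mol in SMD: both count as about the same as in the gas phase. In the conductor-like model the barrier comes out about the same in acetonitrile and in toluene: 0.4 kcal/mol apart. Charges are IAO charges. The labelled atoms are C9, S4 and O7 of the sulfur compound and C5 and C6 of the alkyne; at them C9-C5 and O7-C6 form, C9-S4 drops to a single bond and C5-C6 drops to a double bond. At the transition state the labelled atoms bear 0.39 e less charge, signs aside, than at the reactant end of the path. Of every 100 steps computed alike whose labelled atoms bear over 0.10 e less charge, signs aside, at the transition state, acetonitrile in the conductor-like model lowers the barrier in 31, leaves it about the same in 35 and raises it in 34: this step is one of the 34 with the higher barrier; in SMD acetonitrile raises this step's barrier. Oxidised sulfur needs a larger basis than def2-SVP. B3LYP-D3(BJ)/def2-SVP puts this step's gas-phase barrier too low: on the same geometries ωB97M-V/def2-TZVP gives 25.9 kcal/mol.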